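The step `CC(C)/[CH:6]=[S+:9]/[O-:5].COC(=O)[CH:2]=[CH2:7]>>COC(=O)[C@H:2]1[C@H:6](C(C)C)[S:9][O:5][CH2:7]1` needs two new bonds, C6-C2 and O5-C7. Each new bond joins one atom of each partner. C6-S9 drops to a single bond, and C2-C7 drops to a single bond. S9-O5 is drawn single on both sides. As drawn, from left to right, this step is a 1,3-dipolar cycloaddition of a sulfine (a thiocarbonyl oxide) to an alkene.

In the drawn sulfine, S9 carries the formal positive charge, O5 carries the formal negative charge, and C6 bears an isopropyl group. In the alkene, C2 bears the methyl ester group and C7 is the methylene end. The drawn product has no formal charges, and its five-membered ring runs through C2, C6, S9, O5 and C7, with the ester group on C2 and the isopropyl group on C6.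

Between the two sides the calculation locates a saddle point at which the reacting atoms form a ring of five atoms; its shape is labelled exo, with the ester carbonyl group s-trans to the reacting C2-C7 double bond. That saddle point and the minima on both sides were optimised at B3LYP-D3(BJ)/def2-SVP, and every other level here is a single point on those geometries. How high is the barrier at the level of the optimisation? What does each of the other levels give for this one saddle point, and how far does each number lie from the one at the geometry's own level?

Barriers are counted from the separated molecules; unless something else is named they are given in electronic energy, in the gas phase, at B3LYP-D3(BJ)/def2-SVP. The optimised structure carries a barrier of 4.4 kcal/mol in electronic energy above the separated molecules at B3LYP-D3(BJ)/def2-SVP in the gas phase. The first single point returns a barrier of 15.1 kcal/mol in electronic energy above the separated molecules at B3LYP/6-31G(d)//B3LYP-D3(BJ)/def2-SVP in the gas phase. The same basis set with a different functional yields a barrier of 7.8 kcal/mol in electronic energy above the separated molecules at M06-2X/6-31G(d)//B3LYP-D3(BJ)/def2-SVP in the gas phase. Two single points then share one functional across two basis sets. The first of them comes to a barrier of 13.4 kcal/mol in electronic energy above the separated molecules at ωB97X-D/6-311+G(d,p)//B3LYP-D3(BJ)/def2-SVP in the gas phase. The second comes to a barrier of 19.4 kcal/mol in electronic energy above the separated molecules at ωB97X-D/def2-TZVP//B3LYP-D3(BJ)/def2-SVP in the gas phase. A final single point, on the second of those basis sets, uses a further functional and returns a barrier of 16.5 kcal/mol in electronic energy above the separated molecules at ωB97M-V/def2-TZVP//B3LYP-D3(BJ)/def2-SVP in the gas phase.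

Now the reaction energies, in the same order of levels. The optimised minima give a reaction energy of -43.7 kcal/mol in electronic energy between the separate, relaxed molecules of the two sides at B3LYP-D3(BJ)/def2-SVP in the gas phase. The first single point returns a reaction energy of -33.4 kcal/mol in electronic energy between the separate, relaxed molecules of the two sides at B3LYP/6-31G(d)//B3LYP-D3(BJ)/def2-SVP in the gas phase. For the next level the calculation has a reaction energy of -51.5 kcal/mol in electronic energy between the separate, relaxed molecules of the two sides at M06-2X/6-31G(d)//B3LYP-D3(BJ)/def2-SVP in the gas phase. Of the pair sharing a functional, the first yields a reaction energy of -41.7 kcal/mol in electronic energy between the separate, relaxed molecules of the two sides at ωB97X-D/6-311+G(d,p)//B3LYP-D3(BJ)/def2-SVP in the gas phase. The second yields a reaction energy of -31.5 kcal/mol in electronic energy between the separate, relaxed molecules of the two sides at ωB97X-D/def2-TZVP//B3LYP-D3(BJ)/def2-SVP in the gas phase. The closing level returns a reaction energy of -35.0 kcal/mol in electronic energy between the separate, relaxed molecules of the two sides at ωB97M-V/def2-TZVP//B3LYP-D3(BJ)/def2-SVP in the gas phase.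

How far does each barrier lie from the number at the geometry's own level? The levels come once again in the same order. For the first single point, in electronic energy in the gas phase, the change from B3LYP-D3(BJ)/def2-SVP to B3LYP/6-31G(d)//B3LYP-D3(BJ)/def2-SVP raises the barrier, counted from the separated molecules, by 10.8 kcal/mol. For the second, in electronic energy in the gas phase, the change from B3LYP-D3(BJ)/def2-SVP to M06-2X/6-31G(d)//B3LYP-D3(BJ)/def2-SVP raises the barrier, counted from the separated molecules, by 3.5 kcal/mol. For the third, in electronic energy in the gas phase, the change from B3LYP-D3(BJ)/def2-SVP to ωB97X-D/6-311+G(d,p)//B3LYP-D3(BJ)/def2-SVP raises the barrier, counted from the separated molecules, by 9.0 kcal/mol. For the fourth, in electronic energy in the gas phase, the change from B3LYP-D3(BJ)/def2-SVP to ωB97X-D/def2-TZVP//B3LYP-D3(BJ)/def2-SVP raises the barrier, counted from the separated molecules, by 15.1 kcal/mol. For the fifth, in electronic energy in the gas phase, the change from B3LYP-D3(BJ)/def2-SVP to ωB97M-V/def2-TZVP//B3LYP-D3(BJ)/def2-SVP raises the barrier, counted from the separated molecules, by 12.1 kcal/mol.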